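Question: for the addition of `CC(=O)/[CH:4]=[N+:3](/C)[O-:9]` to `N#C[C:6](C#N)=[CH2:1]`, which gives `CC(=O)[C@H:4]1[N:3](C)[O:9][CH2:1][C:6]1(C#N)C#N`, follow the path from the reactant end to the product end and say where the top lies, how high it is, and in what sequence the new bonds are made.

Start with what the drawn structures show. In the one partner, C4 carries a hydrogen and an acetyl group and is drawn with a double bond to N3. N3 bears a methyl group and a formal positive charge, and its neighbour O9 bears the formal negative charge. In the other partner, C1 is a plain methylene end, while C6 carries both cyano groups. The product is a ring of five atoms, made up of C4, N3, O9, C1 and C6, in which the acetyl group still stands on C4 and the two cyano groups on C6.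

From this the list of bond changes can be read. C4-C6 forms and O9-C1 forms. C4-N3 drops to a single bond, and C6-C1 drops to a single bond as well. At the saddle point the reacting atoms form a ring of five atoms, with the acetyl carbonyl group in the s-trans arrangement relative to the reacting C4-N3 double bond.

Three things are open. Do the two new bonds change together or one after the other? Where on the path does the transition state lie? How high is the barrier?

Two conventions are needed for the walk along the path: bond orders are Wiberg bond orders in the IAO basis and charges are IAO charges. Further, the level is B3LYP-D3(BJ)/def2-SVP in the gas phase and the energies are given in electronic energy, unless something else is named; a barrier is counted from the complex of the two partners.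

On the climb, look at the two gaps that have to close, the one between the oxygen and the methylene end and the one between the two substituted carbons. In the calculation, 26% into the stretch of the path in which the bonds change, the electronic energy at B3LYP-D3(BJ)/def2-SVP in the gas phase stands at 7.2 kcal/mol above the complex of the two partners; C4-C6 is 2.72 Å long (bond order 0.09), O9-C1 is 2.00 Å long (0.31).

Where is the top? The computed path shows that the transition state lies at 47% of the stretch of the path in which the bonds change. The climb to it comes out as a barrier in electronic energy above the complex of the two partners at B3LYP-D3(BJ)/def2-SVP in the gas phase that comes to 10.8 kcal/mol. On the same geometries, the second treatment gives a barrier in electronic energy above the complex of the two partners at ωB97M-V/def2-TZVP//B3LYP-D3(BJ)/def2-SVP in the gas phase that comes to 11.4 kcal/mol.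

Beyond the top, look at the same two contacts again, and above all at the carbon-carbon contact, whose ends carry the acetyl group and the two cyano groups. On the product side, 77% into the stretch of the path in which the bonds change, the electronic energy at B3LYP-D3(BJ)/def2-SVP in the gas phase stands at 5.5 kcal/mol above the complex of the two partners; C4-C6 is 2.08 Å long (bond order 0.52), O9-C1 is 1.49 Å long (0.87).

How many stages does the bond change take? The calculation finds that along the path the bonds change in one stage.

That leaves the sequence of the two new bonds, which is judged over the whole stretch: along the path O9-C1 changes before C4-C6.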